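I read the drawing: `COC(=O)[C:5]1=[C:1](C(F)(F)F)[C@@H:7]2CC[C@H:3]1[C:6]2=[O:8]>>COC(=O)[C:5]1=[CH:3]CC[CH:7]=[C:1]1C(F)(F)F.[C-:6]#[O+:8]`. C5 carries the ester group. C1 carries the trifluoromethyl group. C1 and C5 share the ring double bond. C7 stands next to C1, and C3 stands next to C5. The six-membered ring runs through C5, C1, C7, two methylene carbons and C3. The carbonyl carbon C6 bridges C3 and C7, and it carries O8.

Now the changes, as drawn. C7-C6 breaks, and C3-C6 breaks. C7-C1 rises to a double bond. C5-C3 rises to a double bond. C1-C5 drops to a single bond. C6-O8 rises to a triple bond. As drawn, from left to right, this step is a cheletropic loss of carbon monoxide from a cyclic ketone to a diene.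

Two questions are open. How high is the saddle point between these two ends? And which number do I call the barrier, when one saddle point can be quoted in several ways?

I fix the convention now: unless something else is named, an energy here is an electronic energy at ωB97M-V/def2-TZVP on geometries from B3LYP-D3(BJ)/def2-SVP in the gas phase, and a barrier is counted from the reactant at its lowest located minimum. My anchor is a barrier of 34.9 kcal/mol in electronic energy above the reactant at its lowest located minimum at ωB97M-V/def2-TZVP//B3LYP-D3(BJ)/def2-SVP in the gas phase. I keep every other number apart from it and take one kind of energy at a time.

Zero-point energy goes in next, and I write down a barrier of 32.5 kcal/mol in electronic energy with zero-point energy above the reactant at its lowest located minimum at ωB97M-V/def2-TZVP//B3LYP-D3(BJ)/def2-SVP in the gas phase. Enthalpy is the next kind, with a barrier of 32.9 kcal/mol in enthalpy above the reactant at its lowest located minimum at ωB97M-V/def2-TZVP//B3LYP-D3(BJ)/def2-SVP in the gas phase. Free energy comes after that, and the harmonic treatment gives a barrier of 34.3 kcal/mol in free energy (harmonic, 1 atm) above the reactant at its lowest located minimum at ωB97M-V/def2-TZVP//B3LYP-D3(BJ)/def2-SVP in the gas phase.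

The soft vibrations can be handled another way. In the treatment after Grimme, each vibration's entropy lies between that of a harmonic oscillator and that of a free rotor, the softer vibrations sitting nearer the rotor, while zero-point energy and enthalpy stay harmonic. With that treatment I note a barrier of 33.2 kcal/mol in free energy (low modes after Grimme, 1 atm) above the reactant at its lowest located minimum at ωB97M-V/def2-TZVP//B3LYP-D3(BJ)/def2-SVP in the gas phase.

The standard state is the remaining choice. For the harmonic free energy, the switch gives a barrier of 34.3 kcal/mol in free energy (harmonic, 1 M) above the reactant at its lowest located minimum at ωB97M-V/def2-TZVP//B3LYP-D3(BJ)/def2-SVP in the gas phase. For the treatment after Grimme, the switch gives a barrier of 33.2 kcal/mol in free energy (low modes after Grimme, 1 M) above the reactant at its lowest located minimum at ωB97M-V/def2-TZVP//B3LYP-D3(BJ)/def2-SVP in the gas phase.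

Now the zero itself. One molecule goes in, so the count starts from that molecule. Its lowest minimum has been my zero up to here. The path itself begins at a minimum on the reactant side, and that is a starting point of its own. Counted from there, the calculation places the saddle point at a barrier of 34.8 kcal/mol in electronic energy above the minimum at the reactant end of the path at ωB97M-V/def2-TZVP//B3LYP-D3(BJ)/def2-SVP in the gas phase.

Last, I turn to where the step leads. I find a 5.9 kcal/mol reaction energy in electronic energy between the minima at the two ends of the path at B3LYP-D3(BJ)/def2-SVP in the gas phase. The step has a 3.2 kcal/mol reaction energy in electronic energy between the minima at the two ends of the path at ωB97M-V/def2-TZVP//B3LYP-D3(BJ)/def2-SVP in the gas phase.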